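Take nothing on trust, and start with the drawing: `F[C:4]F.Br[C:8]1=[CH:5]CCC1>>F[C:4]1(F)[C@@:8]2(Br)CCC[C@@H:5]12`. One reactant is a lone carbon, C4, with two fluorine atoms on it and no other group. The other reactant is a ring of five carbon atoms. Its double bond joins C8 to C5, and those two atoms are unlike as drawn: C8 carries the bromine atom, C5 a hydrogen atom. Each has a methylene group as its neighbour in the ring. The ring's other three carbons are all methylene groups, and no bond to them changes as drawn.

Two bonds form, C4-C8 and C4-C5, and C8-C5 drops to a single bond. C4 gains two bonds; C8 and C5 gain one each. No atom leaves: the fluorine atoms stay on C4, the bromine stays on C8, the hydrogen stays on C5. The molecule on the right holds a ring of three atoms fused to a ring of five. As drawn, from left to right, this step is an addition of a singlet carbene to an alkene (cyclopropanation).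

A sceptic wants the terms fixed before any number is allowed in. The setting, unless another is named: electronic energy, B3LYP-D3(BJ)/def2-SVP, the gas phase, with a barrier measured from the complex of the two partners. The bond orders are of Wiberg's kind, in the IAO basis and the charges are IAO charges.

C4 has to reach both C8 and C5. Distances come from the calculation alone. Where do C4-C8 and C4-C5 stand at a point on the climb? 26% into the stretch of the path in which the bonds change, the electronic energy at B3LYP-D3(BJ)/def2-SVP in the gas phase stands at 3.9 kcal/mol above the complex of the two partners; C4-C8 is 2.67 Å long (bond order 0.19), C4-C5 is 2.17 Å long (0.27).

Now for the saddle point between C4 and the two ring carbons. Where does the transition state lie? The transition state comes at 37% of the stretch of the path in which the bonds change. And how far have C4-C8 and C4-C5 come there, by bond order? The two forming bonds have made 37% of their change in bond order at the transition state, on average: by that measure (under 40% early, over 60% late) it is early; where it lies on the way, in per cent of the stretch, is another measure.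

A doubter asks for the height at two levels. How high is the barrier to joining C4 to C8 and C5? The calculation gives a barrier that comes to 4.9 kcal/mol above the complex of the two partners, in electronic energy at B3LYP-D3(BJ)/def2-SVP in the gas phase. A second level gives a barrier that comes to 10.6 kcal/mol above the complex of the two partners, in electronic energy at ωB97M-V/def2-TZVP//B3LYP-D3(BJ)/def2-SVP in the gas phase. The path has a single stage.

Look again at C8, with its bromine, and at C5, with its hydrogen. How long are C4-C8 and C4-C5 beyond the transition state? 98% into the stretch of the path in which the bonds change, the electronic energy at B3LYP-D3(BJ)/def2-SVP in the gas phase stands at 26.8 kcal/mol below the complex of the two partners; C4-C8 is 1.76 Å long (bond order 0.80), C4-C5 is 1.47 Å long (0.98). Careful: the point at 98% of that stretch is not the path's end: its energy stands 21.2 kcal/mol above the minimum at the product end of the path. The step comes with a -48.0 kcal/mol reaction energy between the minima at the two ends of the path, in electronic energy at B3LYP-D3(BJ)/def2-SVP in the gas phase.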